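`C=[C:1]=[c:8]1[c:9](=O)[c:7]1=C`

The bonds change within a ring of four atoms at the saddle point: C1, C8, C9 and C7. In the reactant `C=[C:1]=[c:8]1[c:9](=O)[c:7]1=C` three of them, C8, C9 and C7, make up a three-membered ring in which C9 carries the oxygen atom, C7 carries a methylene group outside the ring, and C8 holds the allene chain that begins at C1. In the product `C=[C:1]1[C:8](=[C:9]=O)[C:7]1=C` a three-membered ring is again drawn, now built from C1, C8 and C7, each of the carbons C1 and C7 with a methylene group of its own, while C9 and its oxygen stand outside the ring on C8. Written out, the step is `C=[C:1]=[c:8]1[c:9](=O)[c:7]1=C>>C=[C:1]1[C:8](=[C:9]=O)[C:7]1=C`. The C7-C1 bond forms and the C9-C7 bond breaks. As drawn, C8-C1 drops to a single bond and C9-C8 rises to a double bond. C7 thus exchanges one neighbour for another, and the carbonyl carbon leaves the ring.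

The structures say which bonds change; they give no energy. How high is the saddle point above the reactant? Where does the product lie relative to it? And how much does each answer depend on the level chosen? A convention is needed at this point: barriers are counted from the minimum at the reactant end of the path; unless something else is named they are given in electronic energy, in the gas phase, at B3LYP-D3(BJ)/def2-SVP. The saddle point and the minima on both sides were located at B3LYP-D3(BJ)/def2-SVP, and this case comes with a barrier in electronic energy above the minimum at the reactant end of the path at B3LYP-D3(BJ)/def2-SVP in the gas phase that comes to 37.6 kcal/mol. For the balance of the step the same treatment returns a reaction energy in electronic energy between the minima at the two ends of the path at B3LYP-D3(BJ)/def2-SVP in the gas phase that comes to -15.7 kcal/mol.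

Two further levels were applied as single points. What does each of them make of this saddle point? The calculation with the next of them yields a barrier in electronic energy above the minimum at the reactant end of the path at M06-2X/def2-TZVP//B3LYP-D3(BJ)/def2-SVP in the gas phase that comes to 32.0 kcal/mol. In terms of the shift, set against B3LYP-D3(BJ)/def2-SVP, M06-2X/def2-TZVP//B3LYP-D3(BJ)/def2-SVP lowers the barrier, counted from the minimum at the reactant end of the path, by 5.6 kcal/mol, both in electronic energy in the gas phase. The product end of the path is then placed by a reaction energy in electronic energy between the minima at the two ends of the path at M06-2X/def2-TZVP//B3LYP-D3(BJ)/def2-SVP in the gas phase that comes to -16.7 kcal/mol.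

The third treatment arrives at a barrier in electronic energy above the minimum at the reactant end of the path at ωB97M-V/def2-TZVP//B3LYP-D3(BJ)/def2-SVP in the gas phase that comes to 32.9 kcal/mol. Here, set against B3LYP-D3(BJ)/def2-SVP, ωB97M-V/def2-TZVP//B3LYP-D3(BJ)/def2-SVP lowers the barrier, counted from the minimum at the reactant end of the path, by 4.7 kcal/mol, both in electronic energy in the gas phase. For the step as a whole it provides a reaction energy in electronic energy between the minima at the two ends of the path at ωB97M-V/def2-TZVP//B3LYP-D3(BJ)/def2-SVP in the gas phase that comes to -15.3 kcal/mol.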